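How can one saddle point carry several barriers, and which of them am I meant to quote?

Start with the bonds that have to be made and broken in `Fc1ccccc1[C:1]#[CH:6].Cl[B:7](Cl)[Cl:9]>>Fc1ccccc1/[C:1](=[CH:6]/[Cl:9])[B:7](Cl)Cl`: C1-B7 forms, C6-Cl9 forms, and B7-Cl9 breaks. C1 is the alkyne carbon that bears the fluorinated benzene ring, and C6 is the terminal alkyne carbon that bears hydrogen. Boron starts with three chlorines and ends with two, and Cl9 is the one that moves across to C6. The link between C1 and C6 is drawn triple on the left and double on the right.

The step drawn here, read from left to right, is a haloboration of an alkyne, boron and the halogen adding to one side over four centres.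

One saddle point joins these structures, and your question splits in two. How high does it stand in each kind of energy? And what happens to that height when the same geometries are taken to other levels?

Begin with a convention, and keep it in mind throughout: energies are given in electronic energy at ωB97M-V/def2-TZVP//B3LYP-D3(BJ)/def2-SVP in the gas phase and a barrier is counted from the separated molecules, unless something else is named. The calculation assigns the step a 16.7 kcal/mol barrier in electronic energy above the separated molecules at ωB97M-V/def2-TZVP//B3LYP-D3(BJ)/def2-SVP in the gas phase. That is the bare electronic number, the starting point for everything below.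

Now take the kinds of energy, one at a time. Zero-point energy comes in with a 17.1 kcal/mol barrier in electronic energy with zero-point energy above the separated molecules at ωB97M-V/def2-TZVP//B3LYP-D3(BJ)/def2-SVP in the gas phase. At B3LYP-D3(BJ)/def2-SVP in the gas phase, electronic energy with zero-point energy in place of electronic energy moves the barrier, counted from the separated molecules, by 0.4 kcal/mol: the two values count as about the same. Enthalpy is the next kind, and here the step has a 16.8 kcal/mol barrier in enthalpy above the separated molecules at ωB97M-V/def2-TZVP//B3LYP-D3(BJ)/def2-SVP in the gas phase. At B3LYP-D3(BJ)/def2-SVP in the gas phase, enthalpy in place of electronic energy moves the barrier, counted from the separated molecules, by 0.1 kcal/mol: the two values count as about the same. Free energy comes next, with a 29.3 kcal/mol barrier in free energy (harmonic, 1 atm) above the separated molecules at ωB97M-V/def2-TZVP//B3LYP-D3(BJ)/def2-SVP in the gas phase. At B3LYP-D3(BJ)/def2-SVP in the gas phase, free energy (harmonic, 1 atm) in place of electronic energy raises the barrier, counted from the separated molecules, by 12.6 kcal/mol. Changing the treatment of the low modes gives a 30.1 kcal/mol barrier in free energy (low modes after Grimme, 1 atm) above the separated molecules at ωB97M-V/def2-TZVP//B3LYP-D3(BJ)/def2-SVP in the gas phase.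

The standard state of a free energy for dissolved species is the fixed concentration at which every species is taken to stand. Both free energies can be restated on that footing. For the harmonic treatment the step has a 27.4 kcal/mol barrier in free energy (harmonic, 1 M) above the separated molecules at ωB97M-V/def2-TZVP//B3LYP-D3(BJ)/def2-SVP in the gas phase. The other treatment gives a 28.2 kcal/mol barrier in free energy (low modes after Grimme, 1 M) above the separated molecules at ωB97M-V/def2-TZVP//B3LYP-D3(BJ)/def2-SVP in the gas phase.

Now hold the structures still and change the level instead. With the saddle point and the minima on both sides kept as optimised at B3LYP-D3(BJ)/def2-SVP, the barrier in electronic energy above the separated molecules in the gas phase comes to 12.9 kcal/mol at B3LYP-D3(BJ)/def2-SVP, 15.0 kcal/mol at M06-2X/6-31G(d), 19.2 kcal/mol at M06-2X/def2-TZVP, 14.0 kcal/mol at PBE0-D3(BJ)/def2-TZVP and 16.7 kcal/mol at ωB97M-V/def2-TZVP. Going from B3LYP-D3(BJ)/def2-SVP to M06-2X/6-31G(d)//B3LYP-D3(BJ)/def2-SVP, in electronic energy in the gas phase, raises the barrier, counted from the separated molecules, by 2.1 kcal/mol. Going from B3LYP-D3(BJ)/def2-SVP to M06-2X/def2-TZVP//B3LYP-D3(BJ)/def2-SVP, in electronic energy in the gas phase, raises the barrier, counted from the separated molecules, by 6.3 kcal/mol.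

Where does the step lead once the saddle point is passed? The path has a -11.7 kcal/mol reaction energy in electronic energy between the minima at the two ends of the path at B3LYP-D3(BJ)/def2-SVP in the gas phase. It also has a -10.2 kcal/mol reaction energy in electronic energy between the minima at the two ends of the path at ωB97M-V/def2-TZVP//B3LYP-D3(BJ)/def2-SVP in the gas phase.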